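Which bonds have to be made and broken in `C[C@@H:4]1[O:1][CH:7]=[C:5]1c1ccc([N+](=O)[O-])cc1>>C/[CH:4]=[C:5](\c1ccc([N+](=O)[O-])cc1)[CH:7]=[O:1]`? O1-C4 breaks, O1-C7 rises to a double bond, C5-C4 rises to a double bond, and C7-C5 drops to a single bond. The reactant holds a four-membered ring of O1, C4, C5 and C7, with a methyl group on C4 and a nitrophenyl group on C5. The product is an open chain, and both groups remain on those two carbons. The step drawn here, read from left to right, is a four-electron ring opening of a 2H-oxete.

Before any number, a careful reader has to know where it comes from. The saddle point and the minima on both sides were optimised at B3LYP-D3(BJ)/def2-SVP, and every other level here is a single point on those geometries. How high is the saddle point above the ring? What does each of the other levels give for that height? And where does the open chain lie relative to the ring? To fix the terms, what follows is electronic energy at B3LYP-D3(BJ)/def2-SVP in the gas phase wherever nothing else is named, with each barrier counted from the reactant at its lowest located minimum.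

The climb from the ring to the saddle point comes out as a 23.0 kcal/mol barrier in electronic energy above the reactant at its lowest located minimum at B3LYP-D3(BJ)/def2-SVP in the gas phase. What does the first single point give for this ring opening? It returns a 21.3 kcal/mol barrier in electronic energy above the reactant at its lowest located minimum at B3LYP-D3(BJ)/def2-TZVP//B3LYP-D3(BJ)/def2-SVP in the gas phase. A second functional, taken with each basis set in turn, brings a 27.6 kcal/mol barrier in electronic energy above the reactant at its lowest located minimum at ωB97X-D/def2-SVP//B3LYP-D3(BJ)/def2-SVP in the gas phase. Its partner calculation brings a 26.4 kcal/mol barrier in electronic energy above the reactant at its lowest located minimum at ωB97X-D/def2-TZVP//B3LYP-D3(BJ)/def2-SVP in the gas phase. One more level remains to be asked, and it returns a 28.6 kcal/mol barrier in electronic energy above the reactant at its lowest located minimum at M06-2X/def2-TZVP//B3LYP-D3(BJ)/def2-SVP in the gas phase.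

Now the two ends of the step, the ring and the open chain. In the same order of levels, the calculation starts from a reaction energy in electronic energy between the separate, relaxed molecules of the two sides at B3LYP-D3(BJ)/def2-SVP in the gas phase that comes to -22.7 kcal/mol. The next entry for this pair of molecules is a reaction energy in electronic energy between the separate, relaxed molecules of the two sides at B3LYP-D3(BJ)/def2-TZVP//B3LYP-D3(BJ)/def2-SVP in the gas phase that comes to -24.0 kcal/mol. Then comes a reaction energy in electronic energy between the separate, relaxed molecules of the two sides at ωB97X-D/def2-SVP//B3LYP-D3(BJ)/def2-SVP in the gas phase that comes to -20.0 kcal/mol. After it stands a reaction energy in electronic energy between the separate, relaxed molecules of the two sides at ωB97X-D/def2-TZVP//B3LYP-D3(BJ)/def2-SVP in the gas phase that comes to -20.9 kcal/mol. The remaining level contributes a reaction energy in electronic energy between the separate, relaxed molecules of the two sides at M06-2X/def2-TZVP//B3LYP-D3(BJ)/def2-SVP in the gas phase that comes to -20.8 kcal/mol.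

One question is still open: how far, and in which direction, does each single point stand from the barrier at the level of the geometry? Taking the levels once more in turn, set against B3LYP-D3(BJ)/def2-SVP, B3LYP-D3(BJ)/def2-TZVP//B3LYP-D3(BJ)/def2-SVP lowers the barrier, counted from the reactant at its lowest located minimum, by 1.6 kcal/mol, both in electronic energy in the gas phase. For the next level, set against B3LYP-D3(BJ)/def2-SVP, ωB97X-D/def2-SVP//B3LYP-D3(BJ)/def2-SVP raises the barrier, counted from the reactant at its lowest located minimum, by 4.6 kcal/mol, both in electronic energy in the gas phase. The one after it brings a further answer: set against B3LYP-D3(BJ)/def2-SVP, ωB97X-D/def2-TZVP//B3LYP-D3(BJ)/def2-SVP raises the barrier, counted from the reactant at its lowest located minimum, by 3.4 kcal/mol, both in electronic energy in the gas phase. Finally, set against B3LYP-D3(BJ)/def2-SVP, M06-2X/def2-TZVP//B3LYP-D3(BJ)/def2-SVP raises the barrier, counted from the reactant at its lowest located minimum, by 5.6 kcal/mol, both in electronic energy in the gas phase.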